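`Fc1ccccc1[C:2]#[N+:3][S-:6].C[C:1](C=O)=[CH2:4]>>C[C@@:1]1(C=O)[S:6][N:3]=[C:2](c2ccccc2F)[CH2:4]1`

`Fc1ccccc1[C:2]#[N+:3][S-:6].C[C:1](C)=[CH2:4]>>C[C:1]1(C)[S:6][N:3]=[C:2](c2ccccc2F)[CH2:4]1`

Taken from left to right as drawn, the one reaction is a 1,3-dipolar cycloaddition of a nitrile sulfide to an alkene and so is the other.

One group separates the two reactions: the formyl group on C1 of the formyl member is a methyl group in the methyl member. Each left-hand side holds two separate molecules. One, common to both members, is a nitrile sulfide with an ortho-fluorophenyl ring on C2, a triple bond between C2 and N3, and S6 attached to N3; N3 carries a formal positive charge and S6 a formal negative charge. The other is an alkene whose methylene end, C4, is double-bonded to C1. In the formyl member C1 bears a methyl group and the formyl group; in the methyl member it bears two methyl groups. Each right-hand side is one molecule, with a five-membered ring of C1, S6, N3, C2 and C4 and no formal charges. The ring holds two bonds absent from the left-hand side: C2-C4 forms and S6-C1 forms. No bond between labelled atoms is gone. C2-N3 drops to a double bond, and C4-C1 drops to a single bond. The changed group stands directly on C1, an atom whose bonds change, on both sides of the reaction. On the left-hand side, C1 is an alkene carbon; on the right-hand side, it is a ring carbon bonded to S6 and C4, with the changed group outside the ring.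

What is compared throughout is the reaction energy at B3LYP-D3(BJ)/def2-SVP in the gas phase; both reaction energies are defined alike: the difference between the separate, relaxed molecules of the two sides, with the left-hand side subtracted; lower means more negative or less positive, and a lower member is named only where the two differ by more than 1.0 kcal/mol; the four numbers rest on the structures optimised at B3LYP-D3(BJ)/def2-SVP, on which the harmonic frequencies are computed at the same level; the zero-point-corrected energy of a molecule is its electronic energy together with what its harmonic vibrations hold at absolute zero. The formyl member has a reaction energy of -41.7 kcal/mol in electronic energy, the methyl member one of -44.4 kcal/mol; the two differ by 2.7 kcal/mol, with the methyl member the lower. The reaction energies in the zero-point-corrected energy are -38.5 kcal/mol (the formyl member) and -40.7 kcal/mol (the methyl member); the two differ by 2.2 kcal/mol, with the methyl member the lower. Run the methyl member's reaction forwards and the formyl member's backwards, on paper: the energy of that exchange is the methyl member's reaction energy less the formyl member's. From electronic energy to the zero-point-corrected energy, +3.2 kcal/mol is the shift of the formyl member's reaction energy and +3.7 kcal/mol that of the methyl member's; the difference reads -2.7 kcal/mol in electronic energy and -2.2 kcal/mol in the zero-point-corrected energy and so changes by 0.5 kcal/mol. In this class, where 1,131 pairs of 621 reactions are counted, a reaction energy shifts by 3.9 kcal/mol in the median, a difference by 0.3 kcal/mol (sizes only); eight in ten differences change by 0.7 kcal/mol at most; a lower member is named in electronic energy in 879 pairs; in the zero-point-corrected energy that member stays lower in 833, gives way in none, and the call is too close in 46; this pair was itself counted. For a pair of the class that was not counted, take the difference in the zero-point-corrected energy to be its value in electronic energy: within 0.7 kcal/mol of that value eight times out of ten; in 833 of the 879 ranked pairs the lower member stays the same; one reaction energy alone shifts by 3.9 kcal/mol in the median, at least double the 0.3 kcal/mol of a difference; whether the harmonic treatment is right in itself, these counts do not say. This pair: a change of 0.5 kcal/mol in the difference, within the 0.7 kcal/mol that covers eight pairs in ten; the ranking is the same both times: the methyl member lies lower in electronic energy and in the zero-point-corrected energy.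

How often such an estimate holds was counted on some computed cases of the class; for further cases it may hold less often.

The electronic reaction energies are better taken from ωB97M-V/def2-TZVP, which on the same geometries gives -49.7 kcal/mol for the formyl member and -51.9 kcal/mol for the methyl member.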